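`COC[CH2:2][CH2:4][S@@+:3](C)[CH2-:8]`

H2-C8 has to be made, and H2-C2 and C4-S3 have to be broken, in the reaction as drawn: `COC[CH2:2][CH2:4][S@@+:3](C)[CH2-:8]>>C[S:3][CH3:8].COC[CH:2]=[CH2:4]`. As drawn, from left to right, this step is an alpha',beta elimination of a free sulfonium ylide over five centres, the ylide carbon taking the beta hydrogen, giving an alkene and a sulfide. On the left stands one molecule, `[CH2-:8][S@+:3](C)[CH2:4][CH2:2]COC`, a neutral ylide in which S3 bears the formal positive charge and the methylene carbon C8 the formal negative charge. S3 is drawn as a stereocentre. C4 is the methylene carbon on sulfur, and C2 is the next carbon of a three-carbon chain that ends in a methoxy group. On the right stand two molecules: dimethyl sulfide, `C[S:3][CH3:8]`, and allyl methyl ether, `[CH2:4]=[CH:2]COC`. The new H2-C8 bond turns C8 into a methyl group on S3, which carries no formal charge in the sulfide. With H2 gone from C2 and S3 gone from C4, C2-C4 rises to a double bond, a terminal one with C4 as its methylene end. C2, the inner alkene carbon, bears the methoxymethyl group. Both reaction energies are taken between the separate, relaxed molecules of the two sides, the reactant side's energy being taken off the product side's; geometries, harmonic frequencies and energies are all computed at B3LYP-D3(BJ)/def2-SVP in the gas phase; in this class one molecule becomes two. For this step the calculation gives a reaction energy of -29.4 kcal/mol in electronic energy and of -31.2 kcal/mol with zero-point energy: its correction is -1.8 kcal/mol. Every vibration keeps some energy even at absolute zero, its zero-point energy; one molecule ends as two, so some vibrations have turned into free motion, and the product side holds less zero-point energy. Taking every class together, over 8,144 computed steps in which one molecule becomes two, none larger than 24 non-hydrogen atoms, the median of the corrections is -3.8 kcal/mol and four in five fall between -5.0 kcal/mol and -2.4 kcal/mol; so a step of no known class is estimated by its electronic reaction energy less 3.8 kcal/mol, with 1.4 kcal/mol as the margin. Counting this class alone, 50 steps give a median correction of -1.2 kcal/mol, four in five between -1.7 kcal/mol and -1.0 kcal/mol; this step lies under that range. To estimate the reaction energy with zero-point energy of a further step of this class, take 1.2 kcal/mol off its electronic reaction energy and allow 0.5 kcal/mol (how far that range reaches from its median); a margin here is on the correction alone, not on the reaction energy's own accuracy. This step by the coarser rule: -33.2 kcal/mol, against -31.2 kcal/mol from the calculation, a gap of 2.0 kcal/mol, outside that rule's margin of 1.4 kcal/mol. With the class known, -29.4 kcal/mol less 1.2 kcal/mol comes to -30.6 kcal/mol, which leaves 0.6 kcal/mol to the computed -31.2 kcal/mol, outside the class's margin of 0.5 kcal/mol; of the two the class's rule lands nearer.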